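As drawn in `C[N:8]1[C:2](=[O:1])[C:5](=O)[C:9](Cl)=[C:6]1c1cccc(F)c1>>C/[N:8]=[C:6](\c1cccc(F)c1)[C:9](Cl)=[C:5]=O.[C-:2]#[O+:1]`, N8 carries a methyl group, C2 carries the carbonyl oxygen O1, and C5 carries another carbonyl oxygen, which has no label of its own. Next door to these, C9 bears chlorine, and C6 bears a phenyl ring with fluorine meta to the point of attachment. The reactant is a neutral five-membered ring of N8, C2, C5, C9 and C6: a cyclic amide with a ketone carbonyl right beside the amide carbonyl, and a double bond joining C9 and C6. C2 is the atom shared by the two bonds at stake, with N8 on one side and C5 on the other. Both of them break, N8-C2 and C2-C5, and C2 departs with O1 as carbon monoxide. C2-O1 rises to a triple bond, drawn with a formal negative charge on C2 and a formal positive charge on O1. The four ring atoms left behind open into a chain. N8-C6 rises to a double bond, giving an imine. C9-C6 drops to a single bond. C5-C9 rises to a double bond, and C5 is now the central carbon of a ketene.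

A card (a summary in numbers, counted over reactions of one class) of this reaction's class rests on 37 reactions that we have computed ourselves; each is, as drawn, a loss of carbon monoxide from a pyrrole-2,3-dione to an imidoylketene; all of them start from a 1-methylpyrrole-2,3-dione with an aryl or hetaryl group at position 5 and hydrogen, a methyl group or chlorine at position 4. Energies are electronic energies at ωB97M-V/def2-TZVP//B3LYP-D3(BJ)/def2-SVP in the gas phase; a barrier counts from the minimum at the reactant end of the path. 47.3 kcal/mol is the card's median barrier, and 43.7 kcal/mol to 47.9 kcal/mol holds eight of ten of its barriers. On its own members, one left out at a time, the card's estimate errs by 0.9 kcal/mol on the mean and stays within two kcal/mol for 86% of them. The card's estimate for this reaction, made without it, comes to 47.3 kcal/mol. Computed for this reaction itself, the barrier is 47.3 kcal/mol. Among the card's barriers this one lies inside the span that holds eight of ten. Estimate and calculation agree to the tenth, where the card's mean error is 0.9 kcal/mol. At the saddle point, in eight of ten of the card's reactions N8-C2 measures between 2.08 Å and 2.16 Å; the card's estimate is 2.11 Å, the calculated length 2.16 Å; in eight of ten of the card's reactions C2-C5 measures between 2.27 Å and 2.31 Å; the card's estimate is 2.29 Å, the calculated length 2.31 Å.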